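I start with what is drawn. The dipole `Br[C:1]#[N+:2][O-:3]` carries a bromine on C1, and O3 holds the formal negative charge. Its partner `O=C1C=C(Br)C(=O)[CH:9]=[CH:7]1` is a six-membered ring with two carbonyl groups. C7 and C9 each bear a hydrogen, and each sits next to a carbonyl carbon. The other ring double bond carries the bromine and stays as it is. C1-C9 forms. O3-C7 forms. C1-N2 drops to a double bond, and C9-C7 drops to a single bond. The reacting atoms form a ring of five atoms at the transition state. The product is `O=C1C(Br)=CC(=O)[C@H]2ON=C(Br)[C@@H]12`.

What would one expect from the structures alone? The forecaster reasoned that the bromine makes the dipole a poorer donor. It thought the double bond between two carbonyl groups to be electron-poor as well, so that no strong push from one partner to the other should help. It also argued that this double bond should give up its double-bond character readily, with good overlap for both new bonds. For the reaction energy, the forecaster reasoned that trading two pi bonds for two sigma bonds should release much energy, and it expected the lost conjugation in the dione ring to take something back.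

Now I need an energy, and a convention comes with it: what follows is electronic energy at ωB97M-V/def2-TZVP on geometries from B3LYP-D3(BJ)/def2-SVP in the gas phase wherever nothing else is named, with each barrier counted from the separated molecules. For this saddle point the calculation finds a barrier in electronic energy above the separated molecules at ωB97M-V/def2-TZVP//B3LYP-D3(BJ)/def2-SVP in the gas phase that comes to 7.0 kcal/mol. On the height of the climb, the blind forecast of 13.0 kcal/mol for the barrier in electronic energy above the separated molecules at ωB97M-V/def2-TZVP//B3LYP-D3(BJ)/def2-SVP in the gas phase was 6.0 kcal/mol too high. The blind forecast of -38.0 kcal/mol for the reaction energy in electronic energy between the separate, relaxed molecules of the two sides at ωB97M-V/def2-TZVP//B3LYP-D3(BJ)/def2-SVP in the gas phase was 9.1 kcal/mol too high.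

That was only the bare number. I go on through the kinds of energy. With zero-point energy, going from electronic energy to electronic energy with zero-point energy at B3LYP-D3(BJ)/def2-SVP in the gas phase moves the barrier, counted from the separated molecules, by 0.5 kcal/mol, which counts as about the same. Next, going from electronic energy to enthalpy at B3LYP-D3(BJ)/def2-SVP in the gas phase moves the barrier, counted from the separated molecules, by 0.2 kcal/mol, which counts as about the same. The free energy of activation is the free energy of the saddle point minus that of the starting molecules, thermal and entropy terms included, and it is the quantity that enters a rate. Here going from electronic energy to free energy (harmonic, 1 atm) at B3LYP-D3(BJ)/def2-SVP in the gas phase raises the barrier, counted from the separated molecules, by 12.9 kcal/mol. I commit to that and ask about the low modes: going from electronic energy to free energy (low modes after Grimme, 1 atm) at B3LYP-D3(BJ)/def2-SVP in the gas phase raises the barrier, counted from the separated molecules, by 13.2 kcal/mol. The standard state remains. With both choices made, I arrive at a barrier in free energy (low modes after Grimme, 1 M) above the separated molecules at ωB97M-V/def2-TZVP//B3LYP-D3(BJ)/def2-SVP in the gas phase that comes to 18.4 kcal/mol.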